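`c1cc(C(F)(F)F)cnc1Nc1cc2c(cn1)n[c:1]([C@H:6]1[CH2:4][CH2:7][C@@H:8]([CH2:5][CH2:2]1)[C:3](F)(F)F)[nH]2`

Every bond stays the same on both sides of this step, and C6 and C8 keep their handedness, with start and end drawn alike. Here is the molecule: `c1cc(C(F)(F)F)cnc1Nc1cc2c(cn1)n[c:1]([C@H:6]1[CH2:4][CH2:7][C@@H:8]([CH2:5][CH2:2]1)[C:3](F)(F)F)[nH]2`

The moving part is the ring C6-C4-C7-C8-C5-C2. C6 and C8 face each other across that ring, while C4, C7, C5 and C2 carry only hydrogens. C6 holds C1, a carbon of the imidazole ring, and C8 holds C3, the trifluoromethyl carbon. The fused imidazole and pyridine rings, the bridging amine and the outer pyridine with its own trifluoromethyl group all ride along outside the moving part. What happens here is a cyclohexane ring passing out of its chair. In the chair, C1 on C6 is equatorial and C3 on C8 is equatorial. The neural network potential OrbMol v2 gave both energies and geometries.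

The forecaster began with the drawing alone and saw the most relaxed arrangement of the ring, with no crowding to release, and concluded that leaving the chair gained no relief and would cost about what the bare ring costs. Most of the barrier, the forecaster reasoned, came from forcing the ring torsions toward eclipsing in a half-chair-like region. The branched ring carbons C6 and C8 were judged to add a little, each resisting torsional change, with the trifluoromethyl group pressing closer to the hydrogens on C5 and C7. The flat heteroaromatic ring was thought able to rotate out of trouble, and the remote pyridine portion was dismissed as too far away to matter, with no internal hydrogen bond able to form or break. For the end point the forecaster pictured a twist-boat with both groups roughly pseudo-equatorial, perhaps a shade above the bare ring's value, as the groups were not perfectly placed. The fluorines were given only a small effect on the torsional energy.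

The calculation then walked the ring out of its starting shape and stopped at the next minimum. The potential was built to copy ωB97M-V in def2-TZVPD. From the chair the ring moves to a boat-like form. The total pucker of the ring goes from 0.58 Å in the chair to 0.58 Å at the top of the barrier and to 0.73 Å in the boat-like form. Barriers start from the starting minimum, in gas-phase electronic energy. The ring climbs a 10.4 kcal/mol barrier on its way out. The barrier comes from a single starting conformer. Counted from the start, the final form is 6.4 kcal/mol higher. That leaves 4.0 kcal/mol for the reverse step. The guess of 11.0 kcal/mol for the barrier ended up 0.6 kcal/mol too high. The forecast of 6.3 kcal/mol for end minus start was 0.1 kcal/mol too low. Other ways out of this chair, and the other chair, were not computed.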